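`FC(F)(F)[C@@H:1]([CH:7]=[CH2:8])[O:9][C:6](C(Cl)(Cl)Cl)=[NH:5]`

N5-C8 has to be made and O9-C1 has to be broken in the reaction `FC(F)(F)[C@@H:1]([CH:7]=[CH2:8])[O:9][C:6](C(Cl)(Cl)Cl)=[NH:5]>>FC(F)(F)/[CH:1]=[CH:7]\[CH2:8][NH:5][C:6](C(Cl)(Cl)Cl)=[O:9]`. The step drawn here, read from left to right, is a [3,3]-sigmatropic rearrangement of an allylic imidate to an amide (the Overman type). In the reactant, `[CH2:8]=[CH:7][C@@H:1]([O:9][C:6](=[NH:5])C(Cl)(Cl)Cl)C(F)(F)F`, C1 is a stereocentre carrying four different substituents: a hydrogen atom, a trifluoromethyl group, O9 and the vinyl carbon C7. C7 bears one hydrogen and is doubly bonded to the terminal methylene carbon C8. O9 links C1 to C6, the imidate carbon, which bears a trichloromethyl group and is doubly bonded to N5; N5 carries one hydrogen. Neither drawn molecule contains a ring, and in the reactant N5 and C8 are the two ends of the chain N5, C6, O9, C1, C7, C8. N5-C8 forms between those two ends, and O9-C1 breaks in the same step. C6-O9 rises to a double bond and N5-C6 drops to a single bond. On the carbon side, C1-C7 rises to a double bond and C7-C8 drops to a single bond. At the saddle point the six reacting atoms form a ring with a chair shape. The product, `[O:9]=[C:6]([NH:5][CH2:8]/[CH:7]=[CH:1]\C(F)(F)F)C(Cl)(Cl)Cl`, holds a new carbon-nitrogen bond at the methylene carbon C8, a carbonyl group at C6 beside the trichloromethyl group, and a new double bond C1-C7, on which the trifluoromethyl group and C8 stand cis to each other. Counted from the reactant at its lowest located minimum: electronic energies, gas phase, geometries from B3LYP-D3(BJ)/def2-SVP throughout. This step's barrier reads 39.2 kcal/mol at B3LYP/def2-SVP and 36.0 kcal/mol at B3LYP-D3(BJ)/def2-SVP, a move by -3.2 kcal/mol. Among the 85 steps of its class computed alike the median move is -3.4 kcal/mol; between -5.6 kcal/mol and -2.1 kcal/mol lie eight of ten: this step lies inside that span. In eight of ten or more of these steps the class's median, added to the barrier at B3LYP/def2-SVP, gave the barrier at B3LYP-D3(BJ)/def2-SVP to within 2.2 kcal/mol: on a next step of the class computed alike allow for that much. Tried on this step: 35.8 kcal/mol expected, 36.0 kcal/mol found at B3LYP-D3(BJ)/def2-SVP: off by 0.2 kcal/mol, inside the allowance.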